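Which bonds have to be made and broken in `CO[C:6](=[O:4])[CH-:9][N+:7]#[C:8]c1ccc(C#N)cc1>>CO[c:6]1[o:4][c:8](-c2ccc(C#N)cc2)[n:7][cH:9]1`? One new bond has to form, C8-O4, and no atom leaves: nothing breaks outright. The step drawn here, read from left to right, is a ring closure of a C-acyl nitrile ylide to an oxazole.

Now read the chain atom by atom. The methoxy group and the carbonyl oxygen O4 sit on C6. C6 is bonded to C9, which bears one hydrogen and the formal negative charge. N7, next along, carries the formal positive charge and a triple bond to C8. C8 bears the benzene ring, with the cyano group at its para position. The two ends of this chain, O4 and C8, are the atoms that have to meet.

The product is `CO[c:6]1[cH:9][n:7][c:8](-c2ccc(C#N)cc2)[o:4]1`, with a five-membered ring. The bonding along the chain has to shift as well: C6-O4 drops to a single bond, C9-C6 gains double-bond character, and C8-N7, drawn triple in the reactant, is drawn double in the product.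

So you have three questions in hand. How close are O4 and C8 at the saddle point? Do the bonds along the chain move with the new one? And how high is the climb?

Take the distance. The saddle point carries a single imaginary frequency of 192i cm-1, and its optimised structure has C8-O4 at 2.26 Å at the transition state. Set that beside the finished ring, with C8-O4 at 1.38 Å at the product end of the path. The saddle point is early, and the path has a single stage.

Now the bonding. By bond order is meant the Wiberg bond order in the IAO basis, by charge the IAO charge, at B3LYP-D3(BJ)/def2-SVP. C8-O4 has made 18% of its change in bond order at the transition state, with a bond order of 0.22 for C8-O4. Along the chain you then read a bond order of 1.54 for C6-O4, a bond order of 1.18 for C9-C6 and a bond order of 2.09 for C8-N7.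

What happens to the charges at the two ends of the new bond? At the carbon end you have C8 with a charge of 0.08 e at the reactant end of the path and C8 with a charge of 0.22 e at the transition state. At the oxygen end you have O4 with a charge of -0.49 e at the reactant end of the path and O4 with a charge of -0.50 e at the transition state.

How high is the climb, then? Unless something else is named, barriers are counted from the reactant at its lowest located minimum and given in free energy (low modes after Grimme, 1 M), in the gas phase, at ωB97X-D/def2-TZVP//B3LYP-D3(BJ)/def2-SVP. The calculation gives a barrier of 7.6 kcal/mol above the reactant at its lowest located minimum, in free energy (low modes after Grimme, 1 M) at ωB97X-D/def2-TZVP//B3LYP-D3(BJ)/def2-SVP in the gas phase. And where does the step end? The path closes with a reaction energy of -26.3 kcal/mol between the reactant and the product, each at its lowest located minimum, in free energy (low modes after Grimme, 1 M) at ωB97X-D/def2-TZVP//B3LYP-D3(BJ)/def2-SVP in the gas phase.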